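What happens in this step, and what barrier does the calculation give for it?

Start from the drawing, with the groups at the reacting atoms in view: `C[S@:8](=O)[O:5][CH2:1][C:4](c1ncco1)=[CH2:7]>>C[S@@:8](=O)([CH2:7][C:4](c1ncco1)=[CH2:1])=[O:5]`.

The step drawn here, read from left to right, is a [2,3] rearrangement of an allyl sulfinate to an allyl sulfone.

In the reactant, S8 carries a methyl group and a doubly bonded oxygen, and its remaining drawn bond runs to O5. O5 is tied to the methylene carbon C1, and C1 to C4. C4 bears an oxazole ring, attached through the ring carbon that lies between the ring's nitrogen and oxygen, and its double bond runs to the methylene end C7. S8 and C7 share no bond in this structure.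

In the step, C7-S8 forms and C1-O5 breaks. At the transition state, the reacting atoms S8, O5, C1, C4 and C7 form a ring of five atoms.

In the product, S8 bears the methyl group, two doubly bonded oxygens, one of them O5, and a new bond to C7. C7-C4 drops to a single bond, and C4-C1 rises to a double bond, which makes C1 the methylene end.

Barriers from the reactant at its lowest located minimum, in electronic energy, in the gas phase, on geometries optimised at B3LYP-D3(BJ)/def2-SVP.

At B3LYP-D3(BJ)/def2-SVP this step's barrier is 34.9 kcal/mol, at B3LYP-D3(BJ)/def2-TZVP 27.6 kcal/mol: a move by -7.3 kcal/mol.

The 38 steps of its class computed alike show -7.2 kcal/mol in the median for that change, eight of ten between -7.8 kcal/mol and -6.3 kcal/mol: this step lies inside that span.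

For a next step of this class computed alike, add the class's median to its barrier at B3LYP-D3(BJ)/def2-SVP and allow 0.9 kcal/mol either way for the barrier at B3LYP-D3(BJ)/def2-TZVP: of the steps counted, eight of ten or more bear that out.

This step's own barriers, 34.9 kcal/mol at B3LYP-D3(BJ)/def2-SVP and 27.6 kcal/mol at B3LYP-D3(BJ)/def2-TZVP, differ by 7.3 kcal/mol; adding the median gives 27.7 kcal/mol and leaves 0.1 kcal/mol: within the allowance.

This step does not belong to the 38 steps counted.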